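Student: What barrier does this step have in two kinds of calculation, and what do I allow for on a next step of its class?

Tutor: Begin with the drawing, `C[C:6](C)=[S+:4][O-:9].C[C:7]#[C:3]c1cc(F)cc(F)c1>>C[C:6]1(C)[S:4][O:9][C:7](C)=[C:3]1c1cc(F)cc(F)c1`, and with the groups on the atoms that react. One molecule is `C[C:6](C)=[S+:4][O-:9]`. Its carbon C6 carries two methyl groups and a double bond to S4; S4 carries the formal positive charge and a single bond to O9, and O9 carries the formal negative charge. The other molecule is `C[C:7]#[C:3]c1cc(F)cc(F)c1`. Its triple bond runs between C7 and C3: C7 carries a methyl group, and C3 carries a benzene ring with fluorine atoms on both positions meta to the alkyne. The step drawn here, read from left to right, is a 1,3-dipolar cycloaddition of a sulfine (a thiocarbonyl oxide) to an alkyne. Two bonds form. C6-C3 joins the carbon of the sulfine to the alkyne carbon that carries the aryl ring, and O9-C7 joins the oxygen of the sulfine to the alkyne carbon that carries the methyl group. C6-S4 drops to a single bond, and C3-C7, a triple bond on the left, is a double bond on the right. What is new in `C[C:7]1=[C:3](c2cc(F)cc(F)c2)[C:6](C)(C)[S:4][O:9]1` is a ring of five atoms, C6, S4, O9, C7 and C3, with no formal charge on S4 or O9. C6 is now a saturated carbon, and C7 now bears the ring oxygen O9. Both barriers are electronic energies in the gas phase, counted from the complex of the two partners, on geometries from B3LYP-D3(BJ)/def2-SVP. This step's barrier reads 23.2 kcal/mol at B3LYP-D3(BJ)/def2-SVP and 28.8 kcal/mol at B3LYP-D3(BJ)/def2-TZVP, a move by +5.6 kcal/mol. For that change the class's median is +4.8 kcal/mol over 50 steps computed alike; eight of ten lie between +3.8 kcal/mol and +5.7 kcal/mol; this step lies inside that span. Add the class's median to a barrier at B3LYP-D3(BJ)/def2-SVP: in eight of ten or more of these steps the sum lay within 1.0 kcal/mol of the barrier at B3LYP-D3(BJ)/def2-TZVP; on a next step of the class allow for as much. With nothing added this step's barriers at B3LYP-D3(BJ)/def2-SVP and at B3LYP-D3(BJ)/def2-TZVP lie 5.6 kcal/mol apart; adding the median gives 28.0 kcal/mol and leaves 0.8 kcal/mol: within the allowance. This step belongs to the 50 steps counted.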